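`C=[C:5]([CH2:6][N:3]=O)[CH2:4]O`

Student: When a paper quotes a barrier for a step like this one, how far does the number depend on the level at which it was obtained?

Tutor: Begin with the ring in which the bonds change. At the saddle point the reacting atoms N3, C4, C5 and C6 form a ring of four atoms. Read the reactant `C=[C:5]([CH2:6][N:3]=O)[CH2:4]O` with that in mind. C5 is the central carbon of the alkene part and carries two methylene arms. One arm is C6, which holds the nitroso nitrogen N3. The other arm is C4, which holds the hydroxyl group. In the step, C6-N3 breaks and C4-C5 breaks, while C4-N3 forms. The nitroso group thus passes from one arm to the other, and C4 leaves with it as `O=[N:3][CH2:4]O`. What remains of the carbon skeleton is `C=[C:5]=[CH2:6]`, in which C6-C5 rises to a double bond.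

Now to your question. The saddle point and the minima on both sides of it were optimised once, at B3LYP-D3(BJ)/def2-SVP, and each further level is a single point on those structures. So what is open is this: how high is the barrier at each of the three levels, and by how much does each differ from the value at the geometry's own level?

A convention has to stand before any energy: barriers are counted from the minimum at the reactant end of the path; unless something else is named they are given in electronic energy, in the gas phase, at B3LYP-D3(BJ)/def2-SVP.

With that settled, the barriers can be set side by side: keeping the structures of the saddle point and of the minima on both sides as B3LYP-D3(BJ)/def2-SVP gave them, the barrier in electronic energy above the minimum at the reactant end of the path in the gas phase is 75.1 kcal/mol at B3LYP-D3(BJ)/def2-SVP, 75.0 kcal/mol at B3LYP/def2-SVP and 84.4 kcal/mol at ωB97M-V/def2-TZVP.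

The reaction energies form a second set. The geometry's own level yields a reaction energy in electronic energy between the minima at the two ends of the path at B3LYP-D3(BJ)/def2-SVP in the gas phase that comes to 30.4 kcal/mol. The single points that come next lead to a reaction energy in electronic energy between the minima at the two ends of the path at B3LYP/def2-SVP//B3LYP-D3(BJ)/def2-SVP in the gas phase that comes to 28.9 kcal/mol. The third level has a reaction energy in electronic energy between the minima at the two ends of the path at ωB97M-V/def2-TZVP//B3LYP-D3(BJ)/def2-SVP in the gas phase that comes to 30.3 kcal/mol.

Last come the shifts of the barrier against the geometry's own level, in the same order of levels. For the first of the two, going from B3LYP-D3(BJ)/def2-SVP to B3LYP/def2-SVP//B3LYP-D3(BJ)/def2-SVP, in electronic energy in the gas phase, moves the barrier, counted from the minimum at the reactant end of the path, by 0.1 kcal/mol, which counts as about the same. For the other, going from B3LYP-D3(BJ)/def2-SVP to ωB97M-V/def2-TZVP//B3LYP-D3(BJ)/def2-SVP, in electronic energy in the gas phase, raises the barrier, counted from the minimum at the reactant end of the path, by 9.3 kcal/mol.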